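`C/[N+:6]([CH2-:9])=[CH:8]/c1ccc(F)cc1.C[CH:1]=[CH2:4]>>C[N:6]1[CH2:9][C@@H:1](C)[CH2:4][C@@H:8]1c1ccc(F)cc1`

`C[N+:6](=[CH2:8])[CH2-:9].C[CH:1]=[CH2:4]>>C[N:6]1[CH2:8][CH2:4][C@H:1](C)[CH2:9]1`

The pair shown is made of two reactions of a single class: from left to right as drawn, a 1,3-dipolar cycloaddition of an azomethine ylide to an alkene each time.

The alkene partner is the same in both reactions: C4 is its terminal carbon, and C1 bears a methyl group. On the left-hand side of the 4-fluorophenyl member and of the hydrogen member, this alkene stands beside an ylide in which N6 carries a methyl group and a formal positive charge, C9 is a methylene end with a formal negative charge, and C8 is double-bonded to N6. On the right-hand side of each stands one neutral molecule, a saturated ring of five atoms running N6, C8, C4, C1, C9. Two bonds form, C8-C4 and C9-C1. C8-N6 drops to a single bond, and C4-C1 drops to a single bond. The formal charges on N6 and C9 are gone on the right-hand side. The one group that is changed sits on C8, an atom whose bonds change: the 4-fluorophenyl member has a 4-fluorophenyl group there, and the hydrogen member has a hydrogen atom in that place. That group stays on C8 on both sides, and on the right-hand side it stands on the ring carbon between N6 and C4.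

A reaction energy is, for both members, the difference between the separate, relaxed molecules of the two sides, left-hand side subtracted from right-hand side; what is compared throughout is the electronic reaction energy at B3LYP-D3(BJ)/def2-SVP; which member has the lower, that is the more negative, reaction energy is said only for differences above 1.0 kcal/mol; the same structures, those optimised in the gas phase, are used in both media. In the gas phase the 4-fluorophenyl member shows a reaction energy of -64.6 kcal/mol, the hydrogen member one of -69.1 kcal/mol: the hydrogen member is lower in reaction energy by 4.5 kcal/mol. For the reaction energy in a conductor-like polarizable continuum model of acetonitrile the calculation returns -61.1 kcal/mol for the 4-fluorophenyl member and -66.2 kcal/mol for the hydrogen member; the difference comes to 5.1 kcal/mol, and the lower value belongs to the hydrogen member. Run the hydrogen member's reaction forwards and the 4-fluorophenyl member's backwards, on paper: the energy of that exchange is the hydrogen member's reaction energy less the 4-fluorophenyl member's. The 4-fluorophenyl member's reaction energy shifts by +3.5 kcal/mol between the gas phase and the conductor-like model of acetonitrile; the hydrogen member's shifts by +2.9 kcal/mol; the difference between the two changes by 0.6 kcal/mol, from -4.5 kcal/mol to -5.1 kcal/mol. For 381 pairs from 354 reactions of the class, a pair's difference changes by a median of 0.5 kcal/mol, against 4.3 kcal/mol for a reaction energy alone, both as sizes; in eight pairs out of ten the change is 1.0 kcal/mol or less; a lower member is named in the gas phase in 298 pairs; in the conductor-like model of acetonitrile that member stays lower in 280, gives way in none, and the call is too close in 18; this pair is part of that count. For one more pair from the class, the difference in the conductor-like model of acetonitrile can be put equal to the one in the gas phase, a rule that is off by 1.0 kcal/mol or less eight times out of ten; in 280 of the 298 ranked pairs the lower member stays the same; one reaction energy alone shifts by 4.3 kcal/mol in the median, at least double the 0.5 kcal/mol of a difference; whether the continuum model is right in itself, these counts do not say. Held against that rule, this pair's difference changes by 0.6 kcal/mol, within the rule's 1.0 kcal/mol; the hydrogen member stays the lower member, in the gas phase and in the conductor-like model of acetonitrile.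

How often such an estimate holds was counted on some computed cases of the class; for further cases it may hold less often.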